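Exam question: describe the reaction below along its path from the reactant end to the product end, giving the bonds that change, the barrier and the position of the transition state.

At the reactant end of the path stands the open-chain molecule `C=CCOC/C=C/C(=C)c1cccnc1`, and the reaction as drawn is `c1cncc([C:8](/[CH:1]=[CH:6]/COC[CH:5]=[CH2:3])=[CH2:4])c1>>c1cncc([C:8]2=[CH:1][C@H:6]3COC[C@H:5]3[CH2:3][CH2:4]2)c1`. As drawn, from left to right, this step is an intramolecular Diels-Alder reaction.

Read the reactant along its chain. C8 carries the pyridine ring and is double-bonded to the methylene end C4. C8 is also joined to C1, and C1 is double-bonded to C6. The four carbons C4, C8, C1 and C6 make up the diene. From C6 a tether runs through a methylene group, an oxygen and a second methylene group to C5, and C5 is double-bonded to the methylene end C3. C5 and C3 are the alkene at the other end of the tether.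

Now compare the two sides of the drawing. C6-C5 is a new bond, and C4-C3 is a new bond. C1-C8 rises to a double bond. C6-C1 drops to a single bond, C8-C4 drops to a single bond, and C5-C3 drops to a single bond. The product holds a ring of six carbons fused to a five-membered ring that contains the oxygen. C6 and C5 are the two carbons that these rings share. The pyridine ring stays on C8, and C8 and C1 carry the double bond of the new carbon ring.

For the numbers that now come, barriers are counted from the minimum at the reactant end of the path; unless something else is named they are given in electronic energy, in the gas phase, at B3LYP-D3(BJ)/def2-SVP. The bond orders are of Wiberg's kind, in the IAO basis.

How far apart are C6 and C5, and C4 and C3, near the start of the stretch? At 1% of the stretch of the path in which the bonds change the electronic energy at B3LYP-D3(BJ)/def2-SVP in the gas phase is 7.7 kcal/mol above the minimum at the reactant end of the path, with C6-C5 at 2.70 Å (bond order 0.05), C4-C3 at 2.71 Å (0.07).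

How high is the barrier? The calculation gives a barrier of 16.6 kcal/mol in electronic energy above the minimum at the reactant end of the path at B3LYP-D3(BJ)/def2-SVP in the gas phase, and beside it stands a barrier of 22.0 kcal/mol in electronic energy above the minimum at the reactant end of the path at ωB97M-V/def2-TZVP//B3LYP-D3(BJ)/def2-SVP in the gas phase.

Where does the transition state lie? The transition state comes at 43% of the stretch of the path in which the bonds change. Judged by how far the bond changes have come at the transition state, 33% on average (under 40% early, over 60% late), the transition state is early; the per cent of the stretch says where it lies on the way, which is another measure. The path has a single stage. At the saddle point the ring fusion is cis.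

The atoms to look at next are again C6 and C5, then C4 and C3: at 97% of the stretch of the path in which the bonds change the electronic energy at B3LYP-D3(BJ)/def2-SVP in the gas phase is 27.0 kcal/mol below the minimum at the reactant end of the path, with C6-C5 at 1.74 Å (bond order 0.89), C4-C3 at 1.60 Å (0.97). The point at 97% of that stretch is not the path's end: its energy stands 13.9 kcal/mol above the minimum at the product end of the path. The step as drawn has a -40.9 kcal/mol reaction energy in electronic energy between the minima at the two ends of the path at B3LYP-D3(BJ)/def2-SVP in the gas phase.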